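`[CH2:6]=[N+:1]=[N-:4].CC[C:3](C(=O)OC)=[CH2:9]`

I start with the ring. Five atoms take part: C6, N1 and N4 from one partner, C9 and C3 from the other. I go round it once. C6 is bonded to N1, N1 to N4. C3 is bonded to C9. The two gaps are between C6 and C3 and between N4 and C9.

The first partner is `[CH2:6]=[N+:1]=[N-:4]`. It is a chain of three heavy atoms. C6 is a methylene end. N1 carries the formal positive charge. N4, the terminal nitrogen, carries the formal negative charge.

The second partner is `CC[C:3](C(=O)OC)=[CH2:9]`. C3 bears an ethyl group and a methyl ester group. C9 is a plain methylene end.

The product is `CC[C@:3]1(C(=O)OC)[CH2:6][N:1]=[N:4][CH2:9]1`. I read the changes off the drawing. C6-C3 forms. N4-C9 forms. C6-N1 drops to a single bond. C3-C9 drops to a single bond. N1 and N4 stay joined, and no formal charges are left in the product. C3 now has four carbon neighbours: C6, C9, the ethyl group and the ester carbon.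

That leaves me with questions. Where do the atoms stand near the start of the stretch in which the bonds change? How high is the top? Where on that stretch does it lie? Do the two new bonds go as a pair, or one and then the other?

I need conventions before any number. For the energies, the level is B3LYP-D3(BJ)/def2-SVP in the gas phase and the energies are given in electronic energy, unless something else is named; a barrier is counted from the complex of the two partners. For the bonds, the bond orders are of Wiberg's kind, in the IAO basis and the charges are IAO charges.

Now I walk the path from the reactant end. I watch the two gaps of the ring, the carbon-carbon one and the nitrogen-carbon one. In the calculation, at 4% of the stretch of the path in which the bonds change the electronic energy at B3LYP-D3(BJ)/def2-SVP in the gas phase is 6.5 kcal/mol above the complex of the two partners, with C6-C3 at 2.74 Å (bond order 0.05), N4-C9 at 2.58 Å (0.07).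

Next I want the top. How high is it? The computed saddle point stands at a 16.4 kcal/mol barrier in electronic energy above the complex of the two partners at B3LYP-D3(BJ)/def2-SVP in the gas phase. With the second functional on the same geometry I get an 18.0 kcal/mol barrier in electronic energy above the complex of the two partners at ωB97M-V/def2-TZVP//B3LYP-D3(BJ)/def2-SVP in the gas phase.

Where is that top on the stretch? By the computed path, the transition state lies at 45% of the stretch of the path in which the bonds change.

I move on, past the top, toward the product end. I look at the same two contacts again, lengths and bond orders side by side. On the product side, at 73% of the stretch of the path in which the bonds change the electronic energy at B3LYP-D3(BJ)/def2-SVP in the gas phase is 4.9 kcal/mol above the complex of the two partners, with C6-C3 at 1.94 Å (bond order 0.70), N4-C9 at 1.87 Å (0.73).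

One question is still open. It is the one on the order of the two new bonds. As for the sequence, along the path N4-C9 and C6-C3 change together.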